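`FC(F)(F)[C:7]#[N+:9][O-:5].CO[C@H](C)[CH:4]=[O:8]`

The ring of atoms in which the bonds change runs through C4, O5, N9, C7 and O8, and it is closed on the right-hand side of the drawing: `FC(F)(F)[C:7]#[N+:9][O-:5].CO[C@H](C)[CH:4]=[O:8]>>CO[C@H](C)[C@H:4]1[O:5][N:9]=[C:7](C(F)(F)F)[O:8]1`. The step drawn here, read from left to right, is a 1,3-dipolar cycloaddition of a nitrile oxide to a carbonyl group. The left-hand side holds two molecules. One is trifluoroacetonitrile oxide, a chain of C7, N9 and O5 in which C7 is triple-bonded to N9, N9 carries a formal positive charge and O5 a formal negative charge. The trifluoromethyl group stands on C7. The other is an aldehyde in which C4 is double-bonded to O8. C4 bears one hydrogen and a stereocentre carrying a methoxy group and a methyl group. The right-hand side holds one neutral molecule, a five-membered heterocycle. Two bonds are new there: C7-O8 joins the carbon of the nitrile oxide to the oxygen of the aldehyde, and O5-C4 joins the oxygen of the nitrile oxide to the carbon of the aldehyde. C7-N9 is drawn as a double bond in the product, against a triple bond in the nitrile oxide. O8-C4 drops to a single bond. The formal charges on N9 and O5 are gone from the drawing. C4 is now a stereocentre of its own, drawn with one configuration. The class is one in which two molecules become one; everything here is at B3LYP-D3(BJ)/def2-SVP in the gas phase, the geometries and harmonic frequencies too; both reaction energies are differences between the separate, relaxed molecules of the two sides, product side less reactant side; each species counts as an ideal gas at 1 atm, 298.15 K; what is called the entropy term is minus the temperature times the change of entropy: plus where entropy is lost, minus where it is gained. This step has an electronic reaction energy of -36.9 kcal/mol; in free energy it stands at -17.7 kcal/mol: a correction of +19.2 kcal/mol. The entropy term alone comes to +16.3 kcal/mol: the product is one molecule where two moved and turned freely, and that motion is now vibration; the remaining +2.9 kcal/mol of the correction comes from zero-point energy and thermal enthalpy. Taking every class together, over 30,148 computed steps in which two molecules become one, none larger than 28 non-hydrogen atoms, the corrections have +18.1 kcal/mol as their median, and four in five of them lie from +16.0 kcal/mol to +19.8 kcal/mol; a step of an unknown class can go by the rule by the count of molecules: add 18.1 kcal/mol to its electronic reaction energy, with a margin of 2.1 kcal/mol. That count is mostly of cycloadditions, though, and a whole class of any kind can lie outside its margin, often at about 15 kcal/mol. In this class by itself 75 steps are counted: a median correction of +17.4 kcal/mol, with four in five from +16.2 kcal/mol to +18.4 kcal/mol; the step told here stands over that range. On a further step of the class the estimate of the reaction energy in free energy is its electronic reaction energy plus 17.4 kcal/mol, with a margin of 1.2 kcal/mol (how far that range reaches from its median: at least four in five of the counted steps stay within that margin); neither margin says how accurate a reaction energy is at this level: each measures the spread of the correction. Here the rule by the count of molecules yields -18.8 kcal/mol and the calculation -17.7 kcal/mol: a gap of 1.1 kcal/mol, inside that rule's margin of 2.1 kcal/mol. The class's rule on this step: -36.9 kcal/mol plus 17.4 kcal/mol gives -19.5 kcal/mol, which lies 1.8 kcal/mol from the computed -17.7 kcal/mol, outside the class's margin of 1.2 kcal/mol; here the rule by the count of molecules comes nearer.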